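`O=[C:5]=[CH:7]F.CC[CH:6]=[O:8]`

Two new bonds have to be made, C7-C6 and C5-O8, in the reaction `O=[C:5]=[CH:7]F.CC[CH:6]=[O:8]>>CC[C@@H:6]1[C@H:7](F)[C:5](=O)[O:8]1`. As drawn, from left to right, this step is a [2+2] cycloaddition of a ketene with a carbonyl compound to a beta-lactone. No bond has to break outright. Two double bonds each give up one bond instead: C7-C5 drops to a single bond, and C6-O8 drops to a single bond. The ketene `O=[C:5]=[CH:7]F` is a chain of three atoms joined by two double bonds: a terminal oxygen is doubly bonded to C5, and C5 is doubly bonded to C7. C5 carries no hydrogen and no substituent. The terminal oxygen bears no label, and its double bond to C5 appears on both sides of the arrow. C7, the other end of the ketene, bears one fluorine and one hydrogen. The aldehyde `CC[CH:6]=[O:8]` is propanal: C6 is its carbonyl carbon, bearing one hydrogen and an ethyl group, and O8 is its carbonyl oxygen, bonded to C6 alone. Neither molecule contains a ring, a formal charge or a stereocentre as drawn. Each molecule brings two atoms to the new bonds: C5 and C7 from the ketene, C6 and O8 from the aldehyde. C7 joins C6, a carbon to a carbon, and C5 joins O8, a carbon to an oxygen. Nothing is split off: every atom of the two molecules reappears in the product. The product `CC[C@H:6]1[O:8][C:5](=O)[C@H:7]1F` contains a new four-membered ring, running C5, C7, C6, O8 and back to C5. O8 now links C6 to C5, and the carbonyl oxygen on C5 stands outside the ring. C6 now bears its ethyl group and hydrogen beside its two ring bonds, C7 its fluorine and hydrogen, and both are stereocentres as drawn. Counted from the separated molecules: electronic energies, gas phase, geometries from B3LYP-D3(BJ)/def2-SVP throughout. This step's barrier reads 14.1 kcal/mol at B3LYP-D3(BJ)/def2-SVP and 17.5 kcal/mol at B3LYP-D3(BJ)/def2-TZVP, a move by +3.4 kcal/mol. For that change the class's median is +3.0 kcal/mol over 357 steps computed alike; eight of ten lie between +2.2 kcal/mol and +4.1 kcal/mol; this step lies inside that span. The barrier at B3LYP-D3(BJ)/def2-SVP with the class's median added came within 1.1 kcal/mol of the barrier at B3LYP-D3(BJ)/def2-TZVP in eight of ten or more of these steps: allow for as much on a next step of the class. Held against this step: the sum, 17.1 kcal/mol, lies 0.4 kcal/mol from the barrier at B3LYP-D3(BJ)/def2-TZVP, 17.5 kcal/mol: inside the allowance.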